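What happens in `FC/[C:9](=[O+:6]/[O-:5])[CH2:4]F>>FC/[C:9]([O:6][OH:5])=[CH:4]/F`, and how far apart do its barriers lie between two calculations on the same geometries?

H4-O5 has to form and H4-C4 has to break. As drawn, from left to right, this step is a 1,4-shift of a hydrogen from the syn alkyl group of a carbonyl oxide to its end oxygen. The reactant `[O-:5][O+:6]=[C:9](CF)[CH2:4]F` is that carbonyl oxide: C9 is double-bonded to O6, which carries the positive formal charge and is singly bonded to O5, which carries the negative formal charge. C9 bears two fluoromethyl groups. The carbon of the reacting group, C4, bears fluorine, H4 and another hydrogen. The product `[OH:5][O:6]/[C:9](=[CH:4]\F)CF` is a vinyl hydroperoxide, with the former H4 now on O5 and neither oxygen charged. C9-O6 drops to a single bond and C4-C9 rises to a double bond, and C4 now bears fluorine and one hydrogen.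

Barriers from the reactant at its lowest located minimum, in electronic energy, in the gas phase, on geometries optimised at B3LYP-D3(BJ)/def2-SVP. 27.9 kcal/mol at B3LYP-D3(BJ)/def2-SVP, 28.9 kcal/mol at B3LYP-D3(BJ)/def2-TZVP: this step's barrier moves by +1.0 kcal/mol between the two. Of its class 52 steps are computed alike: for them that move has a median of +1.3 kcal/mol, and eight of ten lie between +0.6 kcal/mol and +1.8 kcal/mol: this step lies inside that span. Take the barrier at B3LYP-D3(BJ)/def2-SVP of a next step computed alike and add the median of its class; the barrier at B3LYP-D3(BJ)/def2-TZVP should lie within 0.7 kcal/mol of that: eight of ten or more of the counted steps lay inside. With nothing added this step's barriers at B3LYP-D3(BJ)/def2-SVP and at B3LYP-D3(BJ)/def2-TZVP lie 1.0 kcal/mol apart; adding the median gives 29.2 kcal/mol and leaves 0.3 kcal/mol: within the allowance. This step is one of the 52 steps counted.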